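`COc1cccc([CH:9]=[CH2:4])c1.C[C:10](=[O:8])[O:1][OH:2]`

I have to make C4-O2, C9-O2 and H2-O8 and break O2-H2 and O2-O1 in this step: `COc1cccc([CH:9]=[CH2:4])c1.C[C:10](=[O:8])[O:1][OH:2]>>COc1cccc([C@H:9]2[CH2:4][O:2]2)c1.C[C:10]([OH:8])=[O:1]`.

The step drawn here, read from left to right, is an epoxidation of an alkene by a peracid (the Prilezhaev reaction).

I read the atoms off the drawing. C9 carries the aryl ring, and C4 is the methylene end of the double bond. O2 is the outer oxygen of the peroxide link and holds H2. O1 links O2 to C10, and O8 is the carbonyl oxygen on C10. So O2 leaves O1, bridges C4 and C9, and hands H2 to O8. C4-C9 drops to a single bond. O1-C10 rises to a double bond, and C10-O8 drops to a single bond. The methoxy group and the aryl ring stay as drawn. The other product keeps C10, O1 and O8 and takes up H2. That is the whole list of changes, and I commit to it.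

One convention for the energies: unless the sentence names something else, read every energy as electronic energy at B3LYP-D3(BJ)/def2-SVP in the gas phase and every barrier as measured from the complex of the two partners. One for the bonds: bond orders are Wiberg bond orders in the IAO basis.

I take the path now, from the reactant end toward the product end. Where does the transition state lie? The transition state lies at 27% of the stretch of the path in which the bonds change. There I look at C4-O2 and O2-O1. 27% of the way along the stretch of the path in which the bonds change, the electronic energy at B3LYP-D3(BJ)/def2-SVP in the gas phase lies 19.6 kcal/mol above the complex of the two partners; C4-O2 measures 1.95 Å (bond order 0.38), C9-O2 measures 2.38 Å (0.17), H2-O8 measures 1.72 Å (0.12), O2-H2 measures 1.00 Å (0.75), O2-O1 measures 1.82 Å (0.52).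

In the calculation the step carries a 19.6 kcal/mol barrier in electronic energy above the complex of the two partners at B3LYP-D3(BJ)/def2-SVP in the gas phase. Computed once more, it carries a 30.3 kcal/mol barrier in electronic energy above the complex of the two partners at ωB97M-V/def2-TZVP//B3LYP-D3(BJ)/def2-SVP in the gas phase.

How far have the changing bonds come at that saddle point? At the transition state the several forming and breaking bonds stand, on average, at 24% of their change in bond order; under 40% counts as early and over 60% as late, so it is early; the per cent of the stretch measures something else, the place on the way. Which of the two new carbon-oxygen bonds stands further along there? At the transition state, C9-O2 is less advanced than C4-O2. And how does the transfer of H2 compare with the break of O2-O1? At the transition state, O2-O1 is further along than H2-O8.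

Now the sequence. Do the bonds change together or one after the other? Along the path O2-O1 changes before C9-O2. I also note that along the path C4-O2 changes before C9-O2. And where does H2 stand in this? Along the path H2-O8 and O2-H2 change together. Where along the stretch is each bond half changed? O2-O1 is half changed at 29% of the stretch of the path in which the bonds change, C4-O2 is half changed at 32% of that stretch, and C9-O2 is half changed at 77% of that stretch. For the two bonds to H2, H2-O8 is half changed at 84% of that stretch, and O2-H2 is half changed at 85% of that stretch. I write down the shape as well: the path runs in two stages through a single transition state, with no minimum between them.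

Now I turn to O2-O1 and H2-O8 once more. 98% of the way along the stretch of the path in which the bonds change, the electronic energy at B3LYP-D3(BJ)/def2-SVP in the gas phase lies 25.3 kcal/mol below the complex of the two partners; C4-O2 measures 1.40 Å (bond order 0.97), C9-O2 measures 1.78 Å (0.72), H2-O8 measures 1.01 Å (0.69), O2-H2 measures 1.59 Å (0.16), O2-O1 measures 2.49 Å (0.01). The point at 98% of that stretch is not the path's end: its energy stands 27.1 kcal/mol above the minimum at the product end of the path. The calculation gives the step a reaction energy that comes to -52.4 kcal/mol in electronic energy between the minima at the two ends of the path at B3LYP-D3(BJ)/def2-SVP in the gas phase.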